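The frontier orbitals of the two reactants are the natural entry to the case `C[c:4]1nc[cH:8][n:7][n:6]1.CO[C:9]#[CH:3]>>CO[c:9]1[c:4](C)nc[cH:8][cH:3]1.[N:7]#[N:6]`, in which partner A is `C[c:4]1nc[cH:8][n:7][n:6]1`, which bears C4, N6, N7 and C8, and partner B is `[CH:3]#[C:9]OC`, which bears C3 and C9. The calculation places the HOMO of partner A at -6.4 eV at B3LYP-D3(BJ)/def2-SVP and the LUMO of partner A at -2.1 eV at B3LYP-D3(BJ)/def2-SVP. Against these orbitals stand the HOMO of partner B at -6.6 eV at B3LYP-D3(BJ)/def2-SVP and the LUMO of partner B at 1.3 eV at B3LYP-D3(BJ)/def2-SVP. Which occupied orbital lies nearer to the empty orbital of the other molecule? The gap from the HOMO of partner B to the LUMO of partner A at B3LYP-D3(BJ)/def2-SVP, 4.5 eV, is smaller than the gap from the HOMO of partner A to the LUMO of partner B at B3LYP-D3(BJ)/def2-SVP, 7.7 eV.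

As drawn, from left to right, this step is a Diels-Alder reaction of a triazine or pyridazine with an alkyne in which dinitrogen leaves in the same kinetic step. From the saddle point the path followed at this level leads down to the aromatic ring and dinitrogen and passes the bicyclic adduct's geometry without stopping at a minimum.

The drawn structures fix the bookkeeping. The ring of partner A has six atoms, and N6 and N7 are neighbours in it. Two carbon-carbon bonds have to form, C4-C9 and C8-C3, and two ring bonds have to break, C4-N6 and N7-C8, which sets N6 and N7 free as dinitrogen. The methyl group sits on C4 and the methoxy group on C9, so the new bond C4-C9 joins the two carbons that carry substituents, while C8 and C3 each carry a hydrogen. Two questions arise from this drawing. Do the two new bonds take shape evenly at the substituted and the unsubstituted end? And how far have the ring bonds yielded at the saddle point?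

The optimised saddle point, which has a single imaginary frequency of 506i cm-1, shows 2.27 Å for C4-C9 and 2.14 Å for C8-C3 and 1.39 Å for C4-N6 and 1.38 Å for N7-C8 at the transition state. The two ring bonds begin from C4-N6 measuring 1.34 Å at the reactant end of the path and N7-C8 measuring 1.33 Å. How far has each bond come? Bond orders are Wiberg bond orders in the IAO basis and charges are IAO charges, at B3LYP-D3(BJ)/def2-SVP. For the new bonds, C4-C9 has made 22% of its change in bond order at the transition state, and C8-C3 has made 25% of its change in bond order. At the transition state, C8-C3 and C4-C9 are about equally far along. For the ring bonds, C4-N6 has made 14% of its change in bond order at the transition state, and N7-C8 has made 16% of its change in bond order.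

Which bonds stretch in the imaginary mode? Of the stretching of the four forming and breaking bonds in the imaginary mode, C4-C9 makes up 46%, and of the stretching of the four forming and breaking bonds in the imaginary mode, C8-C3 makes up 51%. In what sequence do the bonds move along the path? Along the path C4-C9 changes before C4-N6, and along the path C8-C3 changes before N7-C8. Along the path N7-C8 and C4-N6 change together. How is the path built, and where on it does the saddle point lie? The path runs in two stages through a single transition state, with no minimum between them, and the saddle point is early.

With the geometry in hand, the height of the step is the next question. Energies are given in electronic energy with zero-point energy at ωB97M-V/def2-TZVP//B3LYP-D3(BJ)/def2-SVP in the gas phase, unless something else is named, and a barrier is counted from the separated molecules. For this step the calculation reaches a barrier of 24.4 kcal/mol in electronic energy with zero-point energy above the separated molecules at ωB97M-V/def2-TZVP//B3LYP-D3(BJ)/def2-SVP in the gas phase. What does it cost to bend each partner into shape, and what is returned when the bent partners meet? The electronic distortion energy of partner A at B3LYP-D3(BJ)/def2-SVP in the gas phase, 19.2 kcal/mol, is larger than that of partner B, 14.1 kcal/mol. The contact of the two bent molecules brings an electronic interaction energy of -13.8 kcal/mol between the two distorted partners at the transition state at B3LYP-D3(BJ)/def2-SVP in the gas phase. Where does the step end, once the new ring has closed and dinitrogen has left? The step comes out with a reaction energy in electronic energy with zero-point energy between the separate, relaxed molecules of the two sides at ωB97M-V/def2-TZVP//B3LYP-D3(BJ)/def2-SVP in the gas phase that comes to -107.0 kcal/mol.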